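Look at what is drawn before you think about any energy. One partner is `CC(=O)/[CH:7]=[N+:6](/C)[CH2-:8]`. N6 carries a methyl group and is joined to C7 and C8. C7 carries an acetyl group and one hydrogen. C8 is a methylene end with nothing else on it, and it bears the formal negative charge, while N6 bears the formal positive one. The other partner is `N#C/[CH:4]=[CH:2]/C#N`, with one cyano group on C4 and one on C2, drawn trans across the double bond.

What has to happen? C7-C4 forms, C8-C2 forms, and C4-C2 and C7-N6 each drop to a single bond. The whole change reads `CC(=O)/[CH:7]=[N+:6](/C)[CH2-:8].N#C/[CH:4]=[CH:2]/C#N>>CC(=O)[C@@H:7]1[N:6](C)[CH2:8][C@@H:2](C#N)[C@@H:4]1C#N`. The product is drawn with a five-membered ring that contains one nitrogen.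

Where, then, is the fork? The same bonds change on both paths, and in both transition states the acetyl carbonyl group is s-cis to the C7-N6 bond. You find the difference in the stereocentres: path 1 ends in `CC(=O)[C@H:7]1[C@H:4](C#N)[C@@H:2](C#N)[CH2:8][N:6]1C`, and path 2 ends in `CC(=O)[C@H:7]1[C@@H:4](C#N)[C@H:2](C#N)[CH2:8][N:6]1C`. These two products have the same atoms in the same order, and they differ in how the cyano groups on C4 and C2 stand relative to the acetyl group on C7.

What would you guess from the drawings alone? The forecaster reasoned that the contact between the acetyl group on C7 and the cyano group on C4 would be what counts. The forecaster thought that on path 2 these two groups would share a face and would repel each other across the forming C7-C4 bond. The forecaster argued that on path 1 they would lie on opposite faces and would stagger. It reasoned that the cyano group on C2 would cost little beside the bare C8. The forecaster expected that path 1 would have the lower barrier.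

One convention comes first: energies are given in electronic energy at ωB97M-V/def2-TZVP//B3LYP-D3(BJ)/def2-SVP in the gas phase, unless something else is named, and a barrier is counted from the separated molecules. Now the two barriers: the blind forecast that path 1 would have the lower barrier does not hold: the barrier in electronic energy above the separated molecules at ωB97M-V/def2-TZVP//B3LYP-D3(BJ)/def2-SVP in the gas phase on path 2, -5.2 kcal/mol, and that on path 1, -5.0 kcal/mol, are about the same.

How far apart are they? The barrier in electronic energy above the separated molecules at ωB97M-V/def2-TZVP//B3LYP-D3(BJ)/def2-SVP in the gas phase of path 1 and that of path 2 lie 0.2 kcal/mol apart, which counts as about the same. What may you say about the fork? Path 2 and path 1 lie too close to name a winner.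

What do the saddle points themselves look like? Keep your eye on the two new bonds. Begin with one side of the fork: C8-C2 at the transition state of path 2, 2.24 Å, is shorter than C7-C4, 2.50 Å. Now the other side: C8-C2 at the transition state of path 1, 2.28 Å, is shorter than C7-C4, 2.44 Å. Next, lay the two structures over each other, one bond at a time. Take the bond at the acetyl-bearing carbon: C7-C4 at the transition state of path 1, 2.44 Å, is shorter than that bond at the transition state of path 2, 2.50 Å. Then take the bond at the methylene end: C8-C2 at the transition state of path 1, 2.28 Å, is longer than that bond at the transition state of path 2, 2.24 Å.

How far has the reaction come at these points? You need one definition here: by bond order is meant the Wiberg bond order in the IAO basis, at B3LYP-D3(BJ)/def2-SVP. The transition state is early in both paths. Measured that way, the two paths are about the same in the mean share of their change in bond order that the two forming bonds have made and the synchronicity, all at the transition state.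

What about the products? The reaction energy in electronic energy between the separate, relaxed molecules of the two sides at ωB97M-V/def2-TZVP//B3LYP-D3(BJ)/def2-SVP in the gas phase on path 2, -56.2 kcal/mol, and that on path 1, -56.3 kcal/mol, are about the same.

Finally, go back to the method used for the geometries and read the same pair of barriers there: the barrier in electronic energy above the separated molecules at B3LYP-D3(BJ)/def2-SVP in the gas phase on path 2, -9.6 kcal/mol, and that on path 1, -8.9 kcal/mol, are about the same.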